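Question: for the fragmentation `C=[N:7]/[C:5](O)=[N:3]\[CH:6]=C>>O[C:5]#[N:3].C=[N:7][CH:6]=C`, how high is the barrier, how long are the changing bonds at the saddle point, and where between the two sides does the saddle point stand?

The forecaster could see the drawn structures, the list of bonds that change, and the method to be used. It could see no energy, no length and no bond order. The reactant is `C=[N:7]/[C:5](O)=[N:3]\[CH:6]=C`. In it C5 bears the hydroxyl group and is bonded to both N3 and N7, and N3 bears the vinyl carbon C6. The products are `O[C:5]#[N:3]` and `C=[N:7][CH:6]=C`. Between the two sides C6-N7 forms, C6-N3 breaks and C5-N7 breaks. The reacting atoms N7, C5, N3 and C6 make up a ring of four atoms at the transition state.

On the barrier, the forecaster reasoned that the strong bond gained between C5 and N3 and the release of a conjugated product should favour the step. It thought that poor orbital alignment in a four-centred exchange of two bonds to nitrogen would oppose it. The hydroxyl group on C5 was expected to ease the cost by lone-pair donation, and the vinyl group was expected to give the migrating carbon some stabilisation. The forecaster concluded that the climb would be demanding, though somewhat eased by these two groups. On the geometry, it expected C5-N7 to be clearly stretched at the saddle point, and it expected C6-N7 to be of nearly the same length as that stretched bond. The forecaster judged that bond making and bond breaking would be about equally advanced, so that the transition state should be central.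

The saddle point and the energies are the RGD1 data set's: electronic energies at B3LYP-D3/TZVP in the gas phase, each side as the set optimised it, each molecule on its own. The set assigned the saddle point to this reaction with a trained classifier and reports no path followed from it at a DFT level. Bond orders (Wiberg, IAO basis) and IAO charges are ours, at B3LYP-D3(BJ)/def2-SVP on the set's geometries.

The geometry comes before the energies. The calculation gives lengths of 1.71 Å for C6-N7 and 1.89 Å for C6-N3 and 1.44 Å for C5-N7 at the transition state. Of the two bonds at the migrating carbon, C6-N7 at the transition state, 1.71 Å, is shorter than C6-N3, 1.89 Å. Of the two breaking bonds, C5-N7 at the transition state, 1.44 Å, is shorter than C6-N3, 1.89 Å.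

The bond orders tell how far each bond has changed. For the forming bond the calculation gives a bond order of 0.63 for C6-N7 at the transition state, and for its breaking counterpart at the same carbon a bond order of 0.50 for C6-N3. In shares of the whole change, C6-N7 has made 56% of its change in bond order, and C6-N3 has made 54% of its change in bond order. The third bond is C5-N7: C5-N7 has made 12% of its change in bond order. With this bond lagging behind, bond making and bond breaking are less equally advanced than the forecaster expected. Across all three, on average the three forming and breaking bonds stand at 41% of their change in bond order. The calculation also finds a bond order of 1.89 for C5-N3 and a synchronicity of 0.65 at the transition state.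

The charges in the ring of four come out as C5 with a charge of 0.37 e at the transition state and N3 with a charge of -0.37 e.

Now the energies. The calculation gives an 85.8 kcal/mol barrier above the reactant. For the two sides it finds a reaction energy that comes to 26.4 kcal/mol. For the back reaction it gives a 59.4 kcal/mol reverse barrier above the separate products.

The verdicts, item by item. On the forming bond: the blind forecast of 1.90 Å for C6-N7 at the transition state came out 0.19 Å too long. On the bond between C5 and N7: the forecast of 1.95 Å for C5-N7 came out 0.51 Å too long. On the place of the saddle point: the blind forecast that the transition state would be central holds: the saddle point is central. On the height: the blind forecast of 47.0 kcal/mol for the barrier came out 38.8 kcal/mol too low.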